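Question: trace the step `[BH3-:9][NH3+:6].C[C@@H](C(F)(F)F)[CH:7]=[O:4]>>[BH2:9][NH2:6].C[C@@H](C(F)(F)F)[CH2:7][OH:4]` bond by bond from its reactant end to its product end.

Answer: two bonds have to be made, H6-O4 and H9-C7, and two have to be broken, H6-N6 and B9-H9. The hydrogen H6 starts on N6 and ends on O4; the hydrogen H9 starts on B9 and ends on C7. Both hydrogens come from one molecule, `[BH3-:9][NH3+:6]`, whose B9 carries a formal negative charge and whose N6 carries a formal positive charge. Both are received by the carbonyl group of `C[C@H]([CH:7]=[O:4])C(F)(F)F`, where C7 is bonded to O4 and to a carbon that bears a methyl group and a trifluoromethyl group. C7-O4 drops to a single bond. On the other side, the drawn product `[BH2:9][NH2:6]` has B9 and N6 neutral, and the second product is the alcohol `C[C@H]([CH2:7][OH:4])C(F)(F)F`, with the former H9 on C7 and the former H6 on O4. As drawn, from left to right, this step is a transfer of two hydrogens from an amine borane to a carbonyl group.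

Three things remain open: where the transition state lies, how the bond changes are ordered, and how high the climb is. For the numbers, unless something else is named, an energy here is an electronic energy at B3LYP-D3(BJ)/def2-SVP in the gas phase, and a barrier is counted from the complex of the two partners. Bond orders are Wiberg bond orders in the IAO basis.

Where on the path does the transition state lie? The transition state comes at 43% of the stretch of the path in which the bonds change. The atoms to look at there are H6 and H9, each with its old partner and its new one. In the calculation, at 43% of the stretch of the path in which the bonds change the electronic energy at B3LYP-D3(BJ)/def2-SVP in the gas phase is 8.2 kcal/mol above the complex of the two partners, with H6-O4 at 1.40 Å (bond order 0.26), H9-C7 at 1.43 Å (0.39), H6-N6 at 1.13 Å (0.63), B9-H9 at 1.35 Å (0.55).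

How high is the climb to that point? The calculation gives the step a barrier in electronic energy above the complex of the two partners at B3LYP-D3(BJ)/def2-SVP in the gas phase that comes to 8.2 kcal/mol, and beside it stands a barrier in electronic energy above the complex of the two partners at ωB97M-V/def2-TZVP//B3LYP-D3(BJ)/def2-SVP in the gas phase that comes to 11.8 kcal/mol.

How far have the four bonds changed at the transition state? The four forming and breaking bonds have made 34% of their change in bond order at the transition state, on average: by that measure (under 40% early, over 60% late) it is early; where it lies on the way, in per cent of the stretch, is another measure. Which of the two new bonds has come further at the transition state? At the transition state, H9-C7 is further along than H6-O4. And how do B9-H9 and H9-C7 stand there? B9-H9 and H9-C7 are about equally far along at the transition state.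

Do H6-O4 and H6-N6 change together or one after the other? Along the path H6-O4 and H6-N6 change together. H6-O4 is half changed at 51% of the stretch of the path in which the bonds change, and H6-N6 is half changed at 51% of that stretch. For the hydrogen H9, H9-C7 is half changed at 46% of that stretch, and B9-H9 is half changed at 45% of that stretch. Along the path the bonds change in one stage.

The atoms to look at next are O4 and C7, the new partners of H6 and H9. At 96% of the stretch of the path in which the bonds change the electronic energy at B3LYP-D3(BJ)/def2-SVP in the gas phase is 13.7 kcal/mol below the complex of the two partners, with H6-O4 at 0.97 Å (bond order 0.78), H9-C7 at 1.11 Å (0.88), H6-N6 at 1.84 Å (0.09), B9-H9 at 1.93 Å (0.07). The point at 96% of that stretch is not the path's end: its energy stands 4.4 kcal/mol above the minimum at the product end of the path. The calculation assigns the step a reaction energy of -18.1 kcal/mol in electronic energy between the minima at the two ends of the path at B3LYP-D3(BJ)/def2-SVP in the gas phase.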